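What is the barrier of the step `C[C:8](=[O:3])[O:1][CH2:6][CH2:4]c1ccc(Br)cc1>>C[C:8]([OH:3])=[O:1].Brc1ccc([CH:4]=[CH2:6])cc1`, and what does its transition state look like?

The forecaster could see the structures, the bonds that change, the level and the medium, and it could see no number of the calculation. On the left stands an ester: C8 carries a methyl group, a double bond to O3 and a single bond to O1. O1 is joined to C6, C6 is joined to C4, and C4 carries H4 and a para-bromophenyl ring. On the right stand acetic acid and para-bromostyrene. As drawn, H4-O3 forms, while H4-C4 and C6-O1 break. C4-C6 rises to a double bond, O1-C8 rises to a double bond, and C8-O3 drops to a single bond. As drawn, from left to right, this step is an ester pyrolysis (syn elimination of an acid from a carboxylic or carbonic ester).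

The forecaster pictured a cyclic transition state through C8, O3, H4, C4, C6 and O1. It reasoned that O3 would pull H4 off C4 while C6-O1 stretched and broke. For the barrier, it argued that the growing double-bond character of C4-C6 should bring conjugation with the aryl ring and stabilise the transition state. It also supposed, probably mistakenly, that the aryl ring would spread the partial positive charge expected on C4 and C6; in the usual picture that charge builds on C6, not on C4, which bears the ring and loses the proton. The forecaster thought that the bromine would counteract this stabilisation slightly. It also reasoned that a barrier should remain, because a strong bond to oxygen and a carbon-hydrogen bond should break in one step with no outside assistance.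

For the geometry, the forecaster assumed an asynchronous path. It expected heterolysis of the carbon-oxygen bond to lead, which should leave C6-O1 strongly extended at the transition state. On the same doubtful premise as before, the aryl ring was thought to offset part of the charge along the way. The forecaster judged that the hydrogen transfer would lag somewhat, and H4-O3 should still be elongated relative to the hydroxyl bond of the product. The forecaster concluded that a strongly extended carbon-oxygen bond beside an incomplete hydrogen transfer would make the transition state central.

The energies come first. What follows is electronic energy at B3LYP-D3(BJ)/def2-SVP in the gas phase wherever nothing else is named, with each barrier counted from the reactant at its lowest located minimum. The step as a whole carries a 17.9 kcal/mol reaction energy in electronic energy between the separate, relaxed molecules of the two sides at B3LYP-D3(BJ)/def2-SVP in the gas phase. The calculation then gives a 45.1 kcal/mol barrier in electronic energy above the reactant at its lowest located minimum at B3LYP-D3(BJ)/def2-SVP in the gas phase. The blind forecast of 44.0 kcal/mol for the barrier in electronic energy above the reactant at its lowest located minimum at B3LYP-D3(BJ)/def2-SVP in the gas phase was 1.1 kcal/mol too low, which counts as a hit.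

Next comes the saddle point itself, which has a single imaginary frequency of 1602i cm-1. The path has a single stage. In that motion, H4-O3 makes up 49% of the stretching of the three forming and breaking bonds in the imaginary mode, and H4-C4 makes up 51% of the stretching of the three forming and breaking bonds in the imaginary mode. C6-O1 makes up 1% of the stretching of the three forming and breaking bonds in the imaginary mode. The atoms H4, C4, C6 and O1 define an angle H4-C4-C6-O1 of -20° at the transition state.

Now the lengths, bond by bond. The bond to be broken at C4 starts from an H4-C4 distance of 1.10 Å at the reactant end of the path and stands at an H4-C4 distance of 1.38 Å at the transition state. For the new bond to oxygen, the optimised structures have an H4-O3 distance of 0.98 Å at the product end of the path and an H4-O3 distance of 1.24 Å at the transition state. The forecast of 1.25 Å for H4-O3 was 0.01 Å too long, which counts as a hit. The ester bond at C6 starts from a C6-O1 distance of 1.44 Å at the reactant end of the path and stands at a C6-O1 distance of 1.88 Å at the transition state. The forecast of 2.05 Å for C6-O1 was 0.17 Å too long.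

How far have the bonds come? Here by bond order is meant the Wiberg bond order in the IAO basis, by charge the IAO charge. The bond order of H4-C4 at the transition state, 0.40, is smaller than that of C6-O1, 0.46. The new bond shows a bond order of 0.42 for H4-O3 at the transition state. Along the rest of the ring stand a bond order of 1.30 for C4-C6, a bond order of 1.44 for O1-C8 and a bond order of 1.42 for C8-O3. The migrating atom appears as H4 with a charge of 0.15 e at the reactant end of the path and as H4 with a charge of 0.29 e at the transition state. In terms of progress, H4-O3 has covered 52% of the way to its product bond order, and H4-C4 has covered 58% of the way to its product bond order. C6-O1 has covered 50% of the way to its product bond order. On average the three forming and breaking bonds stand at 54% of their change in bond order, and the calculation adds a synchronicity of 0.96 at the transition state. By these bond orders, the forecast that C6-O1 cleavage would lead and the hydrogen transfer would lag does not hold. The blind forecast that the transition state would be central holds: this is a central transition state.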